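`CC(Cl)=[C:8]=[O:3].C[C:1](F)=[C:4]=O`

Two bonds have to be made between the two molecules: C1-C8 forms and C4-O3 forms, while C1-C4 drops to a single bond and C8-O3 drops to a single bond. Written out with its labels, the reaction is `CC(Cl)=[C:8]=[O:3].C[C:1](F)=[C:4]=O>>C/C(Cl)=[C:8]1/[O:3][C:4](=O)[C@:1]1(C)F`.

Both partners are ketenes, each a chain of carbon, carbon and oxygen joined by two double bonds. The partner that gives up its carbon-oxygen double bond is `CC(Cl)=[C:8]=[O:3]`. In this molecule C8 is the central carbon and O3 is the oxygen on it. The end carbon next to C8 carries a chlorine atom and a methyl group. The partner that gives up its carbon-carbon double bond is `C[C:1](F)=[C:4]=O`. Here C1 is the end carbon, and it carries a fluorine atom and a methyl group. C4 is the central carbon, and the oxygen on C4 has no label.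

The product is `C/C(Cl)=[C:8]1/[O:3][C:4](=O)[C@:1]1(C)F`. It holds one four-membered ring. The ring runs C8, O3, C4, C1 and back to C8. C4 keeps its own oxygen as a carbonyl group, and with O3 beside it the ring contains an ester group. C1 is now a ring carbon with four different groups on it: the fluorine atom, the methyl group, C4 and C8. It is drawn as a stereocentre. C8 is also a ring carbon, and it keeps its double bond to the carbon bearing the chlorine atom and the methyl group. That carbon stands outside the ring, so these two groups end up on the exocyclic double bond, one bond out from C8.

A card of this reaction's class is counted over 37 reactions that we have computed ourselves, each with a path that joins its two ends; each is, as drawn, a [2+2] cycloaddition of two ketenes to a 4-alkylidene beta-lactone (the diketene type); all of them pair two disubstituted ketenes. At ωB97M-V/def2-TZVP//B3LYP-D3(BJ)/def2-SVP in the gas phase, all energies are electronic; a barrier counts from the separated molecules. The card's barriers have a median of 16.9 kcal/mol; eight of ten lie between 12.7 kcal/mol and 23.3 kcal/mol. As an estimate for a member left out, the median of the others has a mean absolute error of 3.6 kcal/mol; for 38% of the members it lies within two kcal/mol. Left out in its turn, this reaction is given 17.0 kcal/mol. Its calculated barrier is 12.8 kcal/mol. This barrier lies at the lower edge of the span in which eight of ten of the card's barriers lie. The estimate missed by 4.2 kcal/mol, too high; that is larger than the card's mean error of 3.6 kcal/mol. At the saddle point, for C1-C8 eight of ten of the card's reactions have 1.76 Å to 2.11 Å, the card estimates 1.99 Å, and the calculation gives 1.99 Å; for C4-O3 eight of ten of the card's reactions have 2.18 Å to 2.48 Å, the card estimates 2.35 Å, and the calculation gives 2.43 Å. Judged by how far the bond changes have come, the transition state is early.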